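Three groups sit on the nitrogen chain of `CC(=O)[N-:4]/[N+:1](C)=[N:6]/C(F)F`: an acetyl group on N4, a methyl group on the central N1 and a difluoromethyl group on N6. N4 bears the formal negative charge and N1 the formal positive charge, and N1 is joined to N6 by a double bond as drawn. The partner `Br[C:9]#[CH:3]` is a terminal alkyne with bromine on C9 and hydrogen on C3. N4 and N6 are the two ends of the chain, while C3 and C9 are the two ends of the triple bond. Each nitrogen end can take either alkyne carbon, and the two pairings give two rival paths from the same starting structures.

Path 1 is drawn as `CC(=O)[N-:4]/[N+:1](C)=[N:6]/C(F)F.Br[C:9]#[CH:3]>>CC(=O)[N:4]1[N:1](C)[N:6](C(F)F)[CH:3]=[C:9]1Br`. Here N6-C3 forms and N4-C9 forms, and the product `CC(=O)[N:4]1[C:9](Br)=[CH:3][N:6](C(F)F)[N:1]1C` carries bromine on the ring carbon bonded to N4. Path 2 is drawn as `CC(=O)[N-:4]/[N+:1](C)=[N:6]/C(F)F.Br[C:9]#[CH:3]>>CC(=O)[N:4]1[N:1](C)[N:6](C(F)F)[C:9](Br)=[CH:3]1`. Here N6-C9 forms and N4-C3 forms, and the product `CC(=O)[N:4]1[CH:3]=[C:9](Br)[N:6](C(F)F)[N:1]1C` carries bromine on the ring carbon bonded to N6, the nitrogen with the difluoromethyl group. On each path N6-N1 drops to a single bond and the triple bond C3-C9 becomes a double bond. In both products the atoms N1, N4, N6, C3 and C9 make up a ring of five atoms.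

The forecaster reasoned that delocalisation into the acetyl carbonyl would blunt N4 and that lone-pair donation from bromine would deactivate C9. The forecaster judged that this electronic side would lean slightly toward path 2. It reasoned that path 2 would set the difluoromethyl group beside the bromine, with repulsion across the new bond. The forecaster argued that the acetyl group could twist out of the way, and that path 1 would tolerate the bromine at N4 far better. The forecaster thought that this repulsion would outweigh the electronic lean. The forecaster expected that path 1 would have the lower barrier by a small margin.

The level is ωB97M-V/def2-TZVP//B3LYP-D3(BJ)/def2-SVP in the gas phase and the energies are given in electronic energy, unless something else is named; a barrier is counted from the separated molecules. On the order of the two paths, the blind forecast that path 1 would have the lower barrier does not hold: the barrier in electronic energy above the separated molecules at ωB97M-V/def2-TZVP//B3LYP-D3(BJ)/def2-SVP in the gas phase on path 1, 15.9 kcal/mol, is higher than that on path 2, 14.0 kcal/mol. The blind forecast of 1.5 kcal/mol for the gap by which path 1 would lie below the other, both barriers taken in electronic energy above the separated molecules at ωB97M-V/def2-TZVP//B3LYP-D3(BJ)/def2-SVP in the gas phase, came out 3.4 kcal/mol too large. For the fork as a whole, path 2 is favoured over path 1, of the paths computed, and the barrier in electronic energy above the separated molecules at ωB97M-V/def2-TZVP//B3LYP-D3(BJ)/def2-SVP in the gas phase of path 2 lies 1.9 kcal/mol below that of path 1.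

What separates the two transition states? In each of them the reacting atoms form a ring of five atoms, and the lengths of the two forming bonds come next. Path 1 reaches its saddle point with 2.07 Å for N6-C3 and 2.36 Å for N4-C9 at the transition state of path 1. Path 2 has 2.26 Å for N6-C9 and 2.13 Å for N4-C3 at the transition state of path 2. For the progress of these bonds, by bond order is meant the Wiberg bond order in the IAO basis, at B3LYP-D3(BJ)/def2-SVP. The mean share of their change in bond order that the two forming bonds have made at the transition state of path 1, 28%, and that at the transition state of path 2, 27%, are about the same. The transition state is early in both paths.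

The balance between the two forming bonds is the next question. The synchronicity at the transition state of path 1, 0.80, is smaller than that at the transition state of path 2, 0.95. On path 2, N4-C3 and N6-C9 are about equally far along at the transition state of path 2.

The products come next. For the overall change, the reaction energy in electronic energy between the separate, relaxed molecules of the two sides at ωB97M-V/def2-TZVP//B3LYP-D3(BJ)/def2-SVP in the gas phase on path 2, -73.9 kcal/mol, is lower than that on path 1, -71.0 kcal/mol. The same two transition states also have barriers at the level used for their geometries. The barrier in electronic energy above the separated molecules at B3LYP-D3(BJ)/def2-SVP in the gas phase on path 2, 7.5 kcal/mol, is lower than that on path 1, 8.7 kcal/mol.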